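`[CuH:1]<-1(<-[CH2:5]=[CH:2]1C(N1c2c(CC1)cccc2)=O)<-[C:4]1N(c2c(C)cc(C)cc2C)C=CN1c1c(C)cc(C)cc1C`

The carbene on Cu1 and the amide on C2 stay the same on both sides of this step, and the amide nitrogen remains part of a fused ring system that carries a benzene ring. The step is drawn as `[CuH:1]<-1(<-[CH2:5]=[CH:2]1C(N1c2c(CC1)cccc2)=O)<-[C:4]1N(c2c(C)cc(C)cc2C)C=CN1c1c(C)cc(C)cc1C>>[Cu:1](<-[C:4]1N(c2c(cc(C)cc2C)C)C=CN1c1c(cc(cc1C)C)C)[C@@H:2]([CH3:5])C(=O)N1CCc2c1cccc2`. The step is the shift of a hydride from copper to the end carbon of a bound alkene. Arrows mark ligand atoms that lend electrons to the metal, and arrows from neighbouring carbons stand together for one side-on hold. In the starting complex Cu1 holds a dimesityl imidazolylidene carbene. Two further partners sit on the metal in the starting complex: the hydride H1, and the alkene of an acrylamide, with C2 and C5 as its carbons. The energies and structures were computed with a neural network potential named OrbMol v2; OrbMol v2 aims to copy ωB97M-V/def2-TZVPD, and a small network trained at this level on like steps corrected geometries and energies alike. Now the moving atoms can be read. By the drawing, C5-H1 forms, and Cu1-H1 and Cu1-C5 break. In the end complex, Cu1 is bonded to C2 and to the carbene carbon C4, and C5 has become a methyl group on C2. The drawing also gives C2 a defined configuration, with a hydrogen, the carbonyl carbon, C5 and Cu1 as its partners.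

The drawing leaves some questions open. Which alkene carbon receives H1? The direction of addition was fixed by the drawing and not found by the calculation, and the direction that puts Cu1 on C5 is not told here. Does the hydride have another group to attack before the alkene? Whether the hydride would take another group of the molecule first was not examined. Which spin state does the complex carry? All three points were calculated with paired spins, as a singlet.

The shape comes next, beginning with the bonds around the hydrogen in transit. Cu1-H1 passes from 1.55 Å in the reactant form to 1.56 Å at the saddle point. C5-H1 goes from 1.73 Å in the transition state to 1.09 Å in the product form. The carbon that receives it is followed along the same path. In the reactant form Cu1-C5 is 1.99 Å, at the saddle point 1.99 Å, in the product form 2.89 Å. The alkene bond then tells its own part of the story. At the transition state C2-C5 comes to 1.44 Å; it is 1.39 Å in the reactant form and 1.53 Å in the product form. Two contacts to the metal complete the picture of the end complex. Cu1-C2 is 1.97 Å in the product form. Cu1-C4 is 1.92 Å both at the saddle point and in the product form.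

The energies finish the walk. Counting starts at the first minimum, with gas-phase electronic energy. The path from the start to the transition state crosses an activation barrier of 5.4 kcal/mol. The barrier comes from a single initial conformer. The end lies 25.4 kcal/mol below the start. The same profile carries a return barrier of 30.8 kcal/mol. The electronic energies contain no zero-point energy, and a hydrogen moves in this step.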